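How high is the barrier for this step, and which of the many numbers should I call the barrier?

Let us take it slowly and begin with the drawing: `N#CC/[CH:5]=[CH:7]/[CH2:9][B:2]1OCCO1>>N#CC[C@H:5]([CH:7]=[CH2:9])[B:2]1OCCO1`. On the left, B2 sits on the methylene end C9 and carries two ring oxygen atoms. C9 is joined to C7, C7 is double-bonded to C5, and C5 bears a cyanomethyl group, a methylene carrying the cyano group. On the right, B2 sits on C5, beside that same cyanomethyl group, and C7 and C9 make up a terminal alkene. So B2-C5 forms and B2-C9 breaks, while C7-C5 drops to a single bond and C9-C7 rises to a double bond. As drawn, from left to right, this step is a 1,3-borotropic shift of an allylboron compound.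

What would one make of this before calculating anything? The forecaster reasoned that the oxygen lone pairs would feed the empty p orbital of boron and leave it a poor partner for the alkene. It pictured a bridged transition state with long partial bonds. It expected the cyanomethyl group to make C5 a less willing partner for boron, which should add to the barrier. The forecaster judged that trading the internal alkene for a terminal one would cost energy, and it thought boron on the secondary carbon would repay only part of that.

Now to the calculation. One saddle point can be quoted as several numbers, all of them correct. For this answer, what follows is electronic energy at ωB97M-V/def2-TZVP on geometries from B3LYP-D3(BJ)/def2-SVP in the gas phase wherever nothing else is named, with each barrier counted from the reactant at its lowest located minimum. Your first answer is a barrier in electronic energy above the reactant at its lowest located minimum at ωB97M-V/def2-TZVP//B3LYP-D3(BJ)/def2-SVP in the gas phase that comes to 41.1 kcal/mol. The blind forecast of 35.0 kcal/mol for the barrier in electronic energy above the reactant at its lowest located minimum at ωB97M-V/def2-TZVP//B3LYP-D3(BJ)/def2-SVP in the gas phase came out 6.1 kcal/mol too low.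

Now we walk through the other kinds of energy at that same saddle point. With zero-point energy counted, the step has a barrier in electronic energy with zero-point energy above the reactant at its lowest located minimum at ωB97M-V/def2-TZVP//B3LYP-D3(BJ)/def2-SVP in the gas phase that comes to 40.2 kcal/mol. Going on to enthalpy, we reach a barrier in enthalpy above the reactant at its lowest located minimum at ωB97M-V/def2-TZVP//B3LYP-D3(BJ)/def2-SVP in the gas phase that comes to 39.5 kcal/mol.

The next quantity is the one that ties a barrier to the rate of a step: the cost of reaching the saddle point with the thermal motion of the molecule counted in. Your free-energy answer starts at a barrier in free energy (harmonic, 1 atm) above the reactant at its lowest located minimum at ωB97M-V/def2-TZVP//B3LYP-D3(BJ)/def2-SVP in the gas phase that comes to 43.1 kcal/mol. A second treatment of the low modes gives a barrier in free energy (low modes after Grimme, 1 atm) above the reactant at its lowest located minimum at ωB97M-V/def2-TZVP//B3LYP-D3(BJ)/def2-SVP in the gas phase that comes to 41.8 kcal/mol. The other standard state brings a barrier in free energy (harmonic, 1 M) above the reactant at its lowest located minimum at ωB97M-V/def2-TZVP//B3LYP-D3(BJ)/def2-SVP in the gas phase that comes to 43.1 kcal/mol. That second treatment, at that standard state, gives a barrier in free energy (low modes after Grimme, 1 M) above the reactant at its lowest located minimum at ωB97M-V/def2-TZVP//B3LYP-D3(BJ)/def2-SVP in the gas phase that comes to 41.8 kcal/mol.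

Last, let us follow the step to its end. The path shows a reaction energy in electronic energy between the minima at the two ends of the path at B3LYP-D3(BJ)/def2-SVP in the gas phase that comes to 1.5 kcal/mol. The step ends with a reaction energy in electronic energy between the minima at the two ends of the path at ωB97M-V/def2-TZVP//B3LYP-D3(BJ)/def2-SVP in the gas phase that comes to 1.5 kcal/mol. The two sides have a reaction energy in electronic energy between the separate, relaxed molecules of the two sides at ωB97M-V/def2-TZVP//B3LYP-D3(BJ)/def2-SVP in the gas phase that comes to 1.5 kcal/mol. As for where the step ends, the blind forecast of 3.0 kcal/mol for the reaction energy in electronic energy between the separate, relaxed molecules of the two sides at ωB97M-V/def2-TZVP//B3LYP-D3(BJ)/def2-SVP in the gas phase came out 1.5 kcal/mol too high, which counts as a hit.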